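In `CO[C:4](C[CH:5](N)[C:2](=O)[OH:1])=[O:7]>>CO[C:4]1([OH:7])C[CH:5]1N.O=[C:2]=[O:1]`, the bonds to be made are C5-C4 and O7-H1, and the bonds to be broken are C5-C2 and O1-H1. In this step, as in every member of its class, a carbon-carbon bond forms, a hydrogen-oxygen bond forms, a carbon-carbon bond breaks, a hydrogen-oxygen bond breaks, a carbon-oxygen single bond becomes a double bond and a carbon-oxygen double bond becomes a single bond; the members are steps that start from one molecule, all from two public data sets and recomputed here. In the steps of one class the same bonds change and the same ones share an atom; the members have at most 10 non-hydrogen atoms.

What is the reactant? It is a single open chain of four carbons with a functional group at each end. C2 is the carbon of the carboxylic acid group: it carries O1, which holds H1, and a second oxygen joined by a double bond. C5 bears the amino group and one hydrogen and is bonded to C2 on one side and to a methylene carbon on the other. That methylene carbon joins C5 to C4, the carbon of the methyl ester group, and C4 carries the double-bonded O7 and a methoxy group.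

What happens at the acid end? C5-C2 breaks and O1-H1 breaks. C2 and its two oxygens become carbon dioxide, and C2-O1 rises to a double bond.

Where does H1 end up? It ends up on O7 of the ester group: O7-H1 forms, and C4-O7 drops to a single bond.

What is new in the organic product? C5-C4 closes a ring of three carbons: C4, C5 and the methylene carbon. C4 now bears a hydroxyl group beside its methoxy group.

Which atoms take part at the saddle point? C2, O1, H1, O7, C4 and C5 make up a ring of six atoms there.

The two barriers are taken from the minimum at the reactant end of the path; one level serves throughout, B3LYP-D3(BJ)/def2-SVP in the gas phase, for geometries and harmonic frequencies too; in this class one molecule passes through the saddle point. To the electronic barrier is added the change in zero-point energy, the energy that a molecule's vibrations keep even at absolute zero. This step has an electronic barrier of 61.8 kcal/mol; with zero-point energy it stands at 58.4 kcal/mol: a correction of -3.4 kcal/mol. 162 steps of the class are counted: their median correction is -3.3 kcal/mol, and four of five run from -4.6 kcal/mol to -2.2 kcal/mol; this step's correction lies inside that range. With only the electronic barrier of a further step in hand: take off 3.3 kcal/mol, keep 1.3 kcal/mol as margin; at least four of five counted steps lay inside. On this step the rule predicts 58.5 kcal/mol, the calculation finds 58.4 kcal/mol, 0.1 kcal/mol away, inside the margin.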